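The forecaster reasoned from the drawing `C[C:7]1=[CH:3][CH:6]=[CH:2]C1.CC(=O)[C:9]#[CH:4]>>CC(=O)[C:9]1=[CH:4][C@:7]2(C)C[C@H:2]1[CH:6]=[CH:3]2` that no intermediate would be involved and that the barrier would depend on two things: how well the filled orbital of the diene and the empty orbital of the alkyne would pair, and the cost of pressing the two pi systems together. It reasoned that the acetyl group on C9 would pull electron density toward itself and that C4 would be the more electrophilic end of the alkyne. The forecaster argued that the methyl group on C7 would push density into the diene and would enrich the remote end C2 more than C7. It reasoned that C7 would approach less easily as a quaternary center in the making. The forecaster concluded that C7-C4 should be the shorter bond and that C2-C9 should stay longer. For the barrier, the forecaster thought that a cyclic diene locked in the reactive shape should react readily and that the methyl group should help somewhat. It reasoned that this orientation would fail to pair the best-suited ends and that the quaternary center would add to the barrier. The forecaster pictured forming bonds still clearly longer than their final values and an alkyne that would already have begun to bend, and it concluded that the transition state would be central.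

As drawn, from left to right, this step is a Diels-Alder reaction with an alkyne as the dienophile. Turning an acyl group about its bond to the alkyne carbon can give more than one saddle point, and only one of them is given here, so its barrier is not shown to be the lowest; in a check of twelve reactions of ester and ketone alkynes (b3lyp-d3bj with def2-svp, three starts each, one group turned) two or three were found, the next about as high as the lowest on ten. Partner A is `C[C:7]1=[CH:3][CH:6]=[CH:2]C1`, which bears C2, C3, C6 and C7, and partner B is `[CH:4]#[C:9]C(C)=O`, which bears C4 and C9.

The drawn structures fix what has to change. C7 carries the methyl group and C9 the acetyl group, and a methylene carbon links C7 to C2 in the five-membered ring of partner A. C7-C4 and C2-C9 form, and C3-C6 rises to a double bond. C7-C3 drops to a single bond, and so does C6-C2. The triple bond C4-C9 becomes a double bond.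

At the transition state the reacting atoms form a ring of six atoms. The saddle point has a single imaginary frequency of 447i cm-1, and of the stretching of the two forming bonds in the imaginary mode, C7-C4 makes up 72%. The optimised structure has C7-C4 at 2.05 Å at the transition state. The forecast of 2.20 Å for C7-C4 was 0.15 Å too long, which counts as a hit. The other new bond appears as C2-C9 at 2.45 Å, and the forecast of 2.32 Å for C2-C9 was 0.13 Å too short, which counts as a hit. The path ends with C7-C4 at 1.54 Å at the product end of the path and C2-C9 at 1.54 Å.

How far have the bonds come by the saddle point? For this question, the charges are IAO charges and the bond orders are of Wiberg's kind, in the IAO basis, at B3LYP-D3(BJ)/def2-SVP. The optimised structure carries C7-C4 with a bond order of 0.42 at the transition state and C2-C9 with a bond order of 0.23. Within the diene unit the calculation has C3-C6 with a bond order of 1.39, C7-C3 with a bond order of 1.36 and C6-C2 with a bond order of 1.52. The former triple bond stands at C4-C9 with a bond order of 2.39. C7-C4 has made 43% of its change in bond order, and C2-C9 has made 23% of its change in bond order. The two forming bonds have made 33% of their change in bond order on average. The blind forecast that the transition state would be central does not hold: the saddle point is early.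

Between the two molecules, partner A has given up 0.18 e of charge at the transition state, and partner B has taken up 0.18 e of charge at the transition state.

Energies come next, and here the level is ωB97M-V/def2-TZVP//B3LYP-D3(BJ)/def2-SVP in the gas phase, energies are told in electronic energy with zero-point energy and a barrier is measured from the separated molecules, save where something else is named. For the frontier orbitals, the gap from the HOMO of partner A to the LUMO of partner B at B3LYP-D3(BJ)/def2-SVP, 3.9 eV, is smaller than the gap from the HOMO of partner B to the LUMO of partner A at B3LYP-D3(BJ)/def2-SVP, 6.9 eV. The cost of reaching the saddle point divides into three terms: the 16.2 kcal/mol of electronic energy to distort partner A, the 10.3 kcal/mol of electronic energy to distort partner B and the electronic interaction energy of -17.1 kcal/mol between them add up to the barrier of 9.4 kcal/mol in electronic energy above the separated molecules at B3LYP-D3(BJ)/def2-SVP in the gas phase. The step as a whole comes with a reaction energy that comes to -35.7 kcal/mol in electronic energy with zero-point energy between the separate, relaxed molecules of the two sides at ωB97M-V/def2-TZVP//B3LYP-D3(BJ)/def2-SVP in the gas phase. For the climb itself, the calculation gives a barrier of 16.3 kcal/mol in electronic energy with zero-point energy above the separated molecules at ωB97M-V/def2-TZVP//B3LYP-D3(BJ)/def2-SVP in the gas phase. The blind forecast of 18.0 kcal/mol for the barrier in electronic energy with zero-point energy above the separated molecules at ωB97M-V/def2-TZVP//B3LYP-D3(BJ)/def2-SVP in the gas phase was 1.7 kcal/mol too high, which counts as a hit.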